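I start with the drawing. The first ketone is `C[C:2]([CH3:5])=[C:3](C)[C:7](c1ccccc1F)=[O:1]`, and the second is `CC(C)[C:7]([C:3](C)=[C:2](C)[CH3:5])=[O:1]`. Both carry O1 on C7, and C7 is joined to C3. C3 holds a methyl group and is double-bonded to C2. C2 holds a methyl group and C5, a second methyl carbon that bears H5. The one change is the group on C7: 2-fluorophenyl in the first ketone, isopropyl in the second. C7 is bonded directly to O1, the atom that receives H5. The change therefore stands next to a reacting atom.

I commit to the step as drawn: `C[C:2]([CH3:5])=[C:3](C)[C:7](c1ccccc1F)=[O:1]>>C[C:2](=[CH2:5])/[C:3](C)=[C:7](/c1ccccc1F)[OH:1]`. H5-C5 breaks and H5-O1 forms. C5-C2 rises to a double bond and C2-C3 drops to a single bond. C3-C7 rises to a double bond and C7-O1 drops to a single bond. The isopropyl ketone makes the same changes.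

The forecaster reasoned that the 2-fluorophenyl ring would conjugate with the enol double bond developing at C7. It thought the ring would already be twisted out of the carbonyl plane in the reactant. It reasoned that the ring would give up its conjugation there cheaply and that it would gain at the transition state. The forecaster expected the isopropyl group to stabilize the polarized carbonyl of the reactant over the transition state. The forecaster expected the 2-fluorophenyl member to have the lower barrier. It reasoned that the twist of the ring and the remove of the group from C5 would keep the gap in check.

Energies are given in electronic energy at ωB97M-V/def2-TZVP//B3LYP-D3(BJ)/def2-SVP in the gas phase and a barrier is counted from the reactant at its lowest located minimum, unless something else is named. On the direction of the effect, the blind forecast that the 2-fluorophenyl member would have the lower barrier does not hold: the barrier in electronic energy above the reactant at its lowest located minimum at ωB97M-V/def2-TZVP//B3LYP-D3(BJ)/def2-SVP in the gas phase for the 2-fluorophenyl member, 30.9 kcal/mol, is higher than that for the isopropyl member, 29.6 kcal/mol. The blind forecast of 2.0 kcal/mol for the gap by which the 2-fluorophenyl member would lie below the other, both barriers taken in electronic energy above the reactant at its lowest located minimum at ωB97M-V/def2-TZVP//B3LYP-D3(BJ)/def2-SVP in the gas phase, came out 3.3 kcal/mol too large. Set from one member against the other, the barrier in electronic energy above the reactant at its lowest located minimum at ωB97M-V/def2-TZVP//B3LYP-D3(BJ)/def2-SVP in the gas phase of the 2-fluorophenyl member lies 1.3 kcal/mol above that of the isopropyl member.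

Now I look inside each transition state. The bond orders are of Wiberg's kind, in the IAO basis, at B3LYP-D3(BJ)/def2-SVP. O1 stands beside the changed group, so I take its new bond to the former H5 and the old bond from H5 to C5 as a pair. H5-C5 and H5-O1 are about equally far along at the transition state of the 2-fluorophenyl member. H5-C5 and H5-O1 are about equally far along at the transition state of the isopropyl member. I set the two members side by side: the two members are about the same in the mean share of their change in bond order that the two forming and breaking bonds have made, the share of its change in bond order that H5-O1 has made, the share of its change in bond order that H5-C5 has made and the synchronicity, all at the transition state. Where does the saddle point stand on the path? The transition state is central in both members.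

Where does each step end? The reaction energy in electronic energy between the reactant and the product, each at its lowest located minimum at ωB97M-V/def2-TZVP//B3LYP-D3(BJ)/def2-SVP in the gas phase for the isopropyl member, 9.9 kcal/mol, and that for the 2-fluorophenyl member, 9.8 kcal/mol, are about the same.

I finish at the level of the geometries. In the calculation, the barrier in electronic energy above the reactant at its lowest located minimum at B3LYP-D3(BJ)/def2-SVP in the gas phase for the isopropyl member, 26.1 kcal/mol, is lower than that for the 2-fluorophenyl member, 27.2 kcal/mol.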